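`CC[N+:3](=[CH2:7])[O-:6].C/[N:9]=[CH:8]/CC(F)F`

Five atoms make up the ring in which the bonds of this step change: C7, N3 and O6 in one partner, C8 and N9 in the other. The reaction as drawn is `CC[N+:3](=[CH2:7])[O-:6].C/[N:9]=[CH:8]/CC(F)F>>CC[N:3]1[CH2:7][C@@H:8](CC(F)F)[N:9](C)[O:6]1`. The step drawn here, read from left to right, is a 1,3-dipolar cycloaddition of a nitrone to an imine. This way round is computed here as a rival to the other one; whether partners of these two kinds take it in an experiment is not said here.

The nitrone `CC[N+:3](=[CH2:7])[O-:6]` carries a formal positive charge on N3 and a formal negative charge on O6; N3 also holds an ethyl group and is doubly bonded to the methylene carbon C7. The imine `C/[N:9]=[CH:8]/CC(F)F` has a methyl group on N9 and a difluoroethyl group on C8, and these two atoms are doubly bonded to each other. The nitrone brings the three-atom unit C7, N3, O6, and the imine brings the two-atom unit C8, N9. In the product `CC[N:3]1[CH2:7][C@@H:8](CC(F)F)[N:9](C)[O:6]1` the atoms run round the ring in the sequence N3, C7, C8, N9, O6, and O6 is joined back to N3. Two bonds form, C7-C8 and O6-N9. C7-N3 drops to a single bond, and C8-N9 drops to a single bond. The difluoroethyl group stays on C8 and the ethyl group stays on N3. The path followed here is endo: the methyl group on N9, the imine's nitrogen, points to the side of N3, the middle atom of the dipole.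

Energies and distances come from the calculation alone. The level is B3LYP-D3(BJ)/def2-SVP in the gas phase and the energies are given in electronic energy, unless something else is named; a barrier is counted from the complex of the two partners. By bond order is meant the Wiberg bond order in the IAO basis, by charge the IAO charge.

Take the pairs C7, C8 and O6, N9, the atoms of the two bonds drawn as new. At 50% of the stretch of the path in which the bonds change the electronic energy at B3LYP-D3(BJ)/def2-SVP in the gas phase is 27.7 kcal/mol above the complex of the two partners, with C7-C8 at 1.94 Å (bond order 0.51), O6-N9 at 2.21 Å (0.30).

Where does the transition state lie? The transition state comes at 53% of the stretch of the path in which the bonds change. And how far have the forming bonds come there? The two forming bonds have made 48% of their change in bond order at the transition state, on average: by that measure (under 40% early, over 60% late) it is central; where it lies on the way, in per cent of the stretch, is another measure.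

How high does that point stand? The calculation gives the step a barrier in electronic energy above the complex of the two partners at B3LYP-D3(BJ)/def2-SVP in the gas phase that comes to 28.0 kcal/mol. Beside it stands a barrier in electronic energy above the complex of the two partners at ωB97M-V/def2-TZVP//B3LYP-D3(BJ)/def2-SVP in the gas phase that comes to 32.2 kcal/mol.

Beyond the saddle point, the pair O6, N9 is the one to read next, with C7 and C8 beside it. At 77% of the stretch of the path in which the bonds change the electronic energy at B3LYP-D3(BJ)/def2-SVP in the gas phase is 23.3 kcal/mol above the complex of the two partners, with C7-C8 at 1.63 Å (bond order 0.86), O6-N9 at 1.91 Å (0.58).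

The point at 77% of that stretch is not the path's end: its energy stands 11.0 kcal/mol above the minimum at the product end of the path. Computed for the whole step is a reaction energy of 12.3 kcal/mol in electronic energy between the minima at the two ends of the path at B3LYP-D3(BJ)/def2-SVP in the gas phase.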